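`C[c:5]1[n:7][cH:1][c:8](C)[n:4]1O`

A methyl group sits on C5 and another on C8, a hydroxy group sits on N4, and C1 bears the one ring hydrogen in the step `C[c:5]1[n:7][cH:1][c:8](C)[n:4]1O>>C[C:5]1=[N:7][CH:1]1/[C:8](C)=[N:4]/O`. By its class are meant the steps of two public data sets, computed anew, that share its pattern of bonds formed, broken and changed in order between the same elements. The reactant, `C[c:8]1[cH:1][n:7][c:5](C)[n:4]1O`, is an imidazole: a five-membered ring that runs N4, C5, N7, C1, C8 and back to N4. Its two nitrogens differ as drawn. N4 carries the hydroxy group and stands between the two methyl-bearing carbons, C5 and C8, whereas N7 has one ring bond to C5 and one to C1 and carries no substituent. C5 lies between the two nitrogens, and C1 lies between N7 and C8. Both C5 and C1 are bonded to N7, so a bond between these two carbons closes a three-membered ring that contains N7. That bond, C5-C1, is the one bond that forms. The one bond that breaks is N4-C5, and its loss opens the five-membered ring. The remaining ring bonds stay in place with a new order: C8-C1 drops to a single bond, C1-N7 drops to a single bond, N4-C8 rises to a double bond, and C5-N7 rises to a double bond. The product, `C[C:5]1=[N:7][CH:1]1/[C:8](C)=[N:4]/O`, is an azirine, its three-membered ring made up of C5, N7 and C1. C1 now bears, outside that ring, the carbon C8 of an oxime, whose nitrogen N4 keeps the hydroxy group. Reactant and product are neutral isomers, and every hydrogen stays on its atom. The geometries come from B3LYP-D3(BJ)/def2-SVP; the barriers, electronic energies in the gas phase, count from the minimum at the reactant end of the path. This step's barrier reads 89.9 kcal/mol at M06-2X/def2-TZVP and 88.2 kcal/mol at ωB97M-V/def2-TZVP, a move by -1.7 kcal/mol. Over 52 steps of the class, computed alike, that change has a median of -1.0 kcal/mol; its middle eight tenths run from -1.5 kcal/mol to -0.6 kcal/mol: this step lies under the lower end of that span. A next step of this class computed alike: its barrier at M06-2X/def2-TZVP plus the class's median, give or take 0.5 kcal/mol, is what to expect at ωB97M-V/def2-TZVP: it held in eight of ten or more of these steps. For this step the sum did not come within the allowance: 88.9 kcal/mol, 0.7 kcal/mol from its barrier at ωB97M-V/def2-TZVP; without the median added the miss is 1.7 kcal/mol; this step is one of the 52 steps counted.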